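Let us begin with what the forecaster had on the board: the drawn structures, the list of bonds that change, the level and the medium. It had nothing computed, so it could see no energy, no length and no bond order, and the saddle point itself stayed hidden from it.

We draw the same picture. The reactant `CC[n:3]1[n:1][n:2][c:7](-c2ccccc2)[n:6]1` is a five-membered ring of N3, N1, N2, C7 and N6, with an ethyl group on N3 and a phenyl group on C7. Two bonds break, C7-N2 and N3-N1. N1 and N2 leave as `N#N`. N3, N6 and C7 stay joined in the open chain `CC[N-:3][N+:6]#[C:7]c1ccccc1`, drawn with a negative charge on N3, a positive charge on N6 and a triple bond between N6 and C7.

The forecaster reasoned that the ring would open in one event with no intermediate. It reasoned that the stability of the departing dinitrogen would drive the step and that the cost of opening the ring would oppose it. The forecaster judged that the phenyl group on C7 should spread charge across the new dipole. The forecaster concluded that neither substituent would be strongly activating, and it judged the barrier from that balance.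

On the geometry, the forecaster expected both breaking bonds to stretch a long way from their ring values. The forecaster argued that dinitrogen would be essentially formed before it left. It reasoned that the carbon bearing the phenyl group would gain the most from starting the triple bond early, so C7-N2 should end up stretched beyond N3-N1. The forecaster concluded that the dipole would be only partly developed at that point, and it judged the transition state to be central.

Now we turn to the computed path. Unless something else is named, an energy here is a free energy (harmonic, 1 atm) at ωB97M-V/def2-TZVP on geometries from B3LYP-D3(BJ)/def2-SVP in the gas phase, and a barrier is counted from the minimum at the reactant end of the path. For the opening of this ring the calculation gives a barrier in free energy (harmonic, 1 atm) above the minimum at the reactant end of the path at ωB97M-V/def2-TZVP//B3LYP-D3(BJ)/def2-SVP in the gas phase that comes to 47.1 kcal/mol. The blind forecast of 36.0 kcal/mol for the barrier in free energy (harmonic, 1 atm) above the minimum at the reactant end of the path at ωB97M-V/def2-TZVP//B3LYP-D3(BJ)/def2-SVP in the gas phase came out 11.1 kcal/mol too low. Beyond the saddle point lie the two products, and the calculation places them at a reaction energy of 18.0 kcal/mol in free energy (harmonic, 1 atm) between the minima at the two ends of the path at ωB97M-V/def2-TZVP//B3LYP-D3(BJ)/def2-SVP in the gas phase. Along the path the bonds change in one stage.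

Let us take the carbon-nitrogen bond on the board. We start with C7-N2 at 1.36 Å at the reactant end of the path and arrive at C7-N2 at 1.83 Å at the transition state. The forecast of 2.05 Å for C7-N2 came out 0.22 Å too long.

Then we go across the ring to the nitrogen-nitrogen bond. Here we start with N3-N1 at 1.33 Å at the reactant end of the path and arrive at N3-N1 at 2.15 Å at the transition state. The forecast of 1.95 Å for N3-N1 came out 0.20 Å too short.

For the bonding itself we need a convention: charges are IAO charges and bond orders are Wiberg bond orders in the IAO basis, at B3LYP-D3(BJ)/def2-SVP. The optimised structure has C7-N2 with a bond order of 0.50 at the transition state and N3-N1 with a bond order of 0.33. In two of the bonds that remain, it has C7-N6 with a bond order of 1.86 and N1-N2 with a bond order of 2.52.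

Next we write the charges beside the atoms. On the nitrogen that keeps its ethyl group, we start with N3 with a charge of 0.15 e at the reactant end of the path and arrive at N3 with a charge of -0.18 e at the transition state. On the departing pair, we start with N2 with a charge of -0.22 e at the reactant end of the path and arrive at N2 with a charge of -0.07 e at the transition state.

How far have the two breaking bonds travelled? C7-N2 has covered 63% of the way to its product bond order, and N3-N1 has covered 75% of the way to its product bond order. The two breaking bonds have made 69% of their change in bond order on average, with a synchronicity of 0.91 at the transition state. The blind forecast that the transition state would be central does not hold: this is a late transition state.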